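The groups beside the moving bond come first. In `c1c[c:7](c(Cl)c(c1)Cl)[NH:6][C:8]([C:2]([n:4]1[n:1]nc(c1)-c1ccc(-n2c(ncc2)C)cc1)(C)C)=[O:3]`, molecule A, the carbonyl carbon C8 is bonded to C2, a carbon bearing two methyl groups and the triazole nitrogen N4, and N1 is the ring neighbour of N4. At the other end of the bond, N6 bears H6 and C7, the first carbon of a phenyl ring with chlorines on two adjacent positions, one of them ortho to C7. In `c1([c:10]([NH:12][C:14]([c:9]2c(ccc[c:11]2Cl)Cl)=[O:15])c(C)nn1C(=O)c1c(cccc1Cl)Cl)C`, molecule B, the carbonyl carbon C14 is bonded to C9 of a phenyl ring whose ortho carbons both carry chlorine, C11 being one of them, and N12 bears H12 and C10, a pyrazole carbon flanked by two methyl-bearing ring carbons. Alike in both are the carbonyl group, the hydrogen on nitrogen and the aromatic ring on nitrogen. In each the step is a rotation around the bond from carbon to nitrogen in an N-aryl amide. The drawings part at the neighbours: molecule A has a saturated carbon on the carbonyl side, with triazole nitrogens in reach of H6, and a benzene ring on nitrogen, while molecule B has an aromatic carbon on the carbonyl side and a pyrazole on nitrogen. OrbMol v2 (a neural network potential) produced both geometries and energies.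

Molecule A is taken first. The side of O3 of molecule A is held by C7 before the turn and by H6 after the turn. The torsion O3-C8-N6-H6 of molecule A reads 112° at the saddle point, against about 180° before the turn and about 10° after the turn. The torsion angle O3-C8-N6-C7 of molecule A goes from about -5° before the turn to -115° in the transition state and to about 180° after the turn. The moving bond and its nitrogen are the next things to read. C8-N6 of molecule A reads 1.44 Å at the transition state, against 1.36 Å before the turn and 1.37 Å after the turn. The sum of the three bond angles at N6 of molecule A goes from 360° before the turn to about 345° at the transition state and to 359° after the turn. At the saddle point both groups on N6 of molecule A lean away from O3, one on each face of the carbonyl plane. The triazole nitrogens come next, both beside H6 at the start. H6···N4 of molecule A moves from 2.3 Å through 2.9 Å at the transition state to 3.8 Å. At the transition state H6···N1 of molecule A comes to 2.7 Å; it is 2.2 Å before the turn and 4.0 Å after the turn. Other bonds join in. C2-C8 of molecule A turns as well on the way. The torsion N4-C2-C8-O3 of molecule A reads 177° at the saddle point, against about 150° before the turn and about -150° after the turn. A turn about N6-C7 of molecule A comes with the motion. The potential stands in for ωB97M-V/def2-TZVPD.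

Molecule B is read in the same order. Before the turn H12 of molecule B stands on the side of O15, and after the turn C10 does. Before the turn the dihedral angle O15-C14-N12-H12 of molecule B is about -5°, at the transition state 69°, after the turn about 180°. The dihedral angle O15-C14-N12-C10 of molecule B reads -58° at the transition state, against about -165° before the turn and about -5° after the turn. C14-N12 of molecule B reads 1.44 Å in the transition structure, against 1.37 Å before the turn and 1.36 Å after the turn. At the saddle point the angle sum at N12 of molecule B comes to about 335°; it is 358° before the turn and 360° after the turn. At the saddle point both groups on N12 of molecule B lean toward O15, one on each face of the carbonyl plane. A turn about C10-N12 of molecule B comes with the motion. The twist about C14-C9 (zero when flat) of molecule B is about 75° before the turn, about 75° at the transition state and about 85° after the turn.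

The measure is gas-phase electronic energy, from the starting form. The two paths require a climb of 13.0 kcal/mol to the saddle point for molecule A and a saddle point 18.3 kcal/mol above the start for molecule B. One starting conformer of each molecule was followed. Counted from the start, the final form of molecule A is 4.2 kcal/mol higher. The profile also contains a barrier of 8.8 kcal/mol for the way back of molecule A. A single transition state was located in each molecule, and others may exist. The end minus the start of molecule B is 0.8 kcal/mol, too little to call one the lower. Molecule A passes over a barrier 5.3 kcal/mol lower than that of molecule B. Beyond the moving bond, the methylimidazolylphenyl group on the triazole belongs to molecule A alone, and the dichlorobenzoyl group on the pyrazole nitrogen to molecule B alone. These molecules differ in more than the groups next to the axis.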